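`C[CH:7]([CH3:9])[S@@:3](C)=[N:5]C(=O)c1cccc(Cl)c1`

Start with what hangs on the sulfur. S3 carries a plain methyl group, the isopropyl group through C7, and a double bond to N5. N5 in turn bears an acyl group, a carbonyl joined to a benzene ring with one chlorine on it. C7 carries two methyl groups, and one of them, C9, holds the hydrogen H9.

The step as drawn is `C[CH:7]([CH3:9])[S@@:3](C)=[N:5]C(=O)c1cccc(Cl)c1>>C[CH:7]=[CH2:9].C[S:3][NH:5]C(=O)c1cccc(Cl)c1`.

As drawn, from left to right, this step is a syn elimination of a sulfilimine over five centres, the nitrogen taking the beta hydrogen, giving an alkene and a sulfenamide.

H9-N5 forms, H9-C9 breaks and C7-S3 breaks, S3-N5 drops to a single bond, and C9-C7 rises to a double bond. N5 stays on S3 and picks up H9, while C7 and C9 leave as the alkene.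

The forecaster reasoned that the acyl group would pull the nitrogen lone pair into the carbonyl and make N5 a poorer base toward H9. That should push the barrier up. The forecaster thought sulfur a soft partner for C7 and judged C7-S3 the weak link. C7-S3 should stretch readily and break slightly ahead of the hydrogen transfer. The forecaster expected a thermal step needing mild heating, with the acyl group adding to the barrier. Both the carbon-sulfur rupture and the hydrogen transfer should be under way at the transition state, which should sit midway. One stage through one transition state was expected.

For the path itself, energies are given in electronic energy at B3LYP-D3(BJ)/def2-SVP in the gas phase and a barrier is counted from the minimum at the reactant end of the path, unless something else is named. Throughout, bond orders are Wiberg bond orders in the IAO basis.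

For the atoms around H9 and S3, once 1% of the stretch of the path in which the bonds change lies behind, the electronic energy at B3LYP-D3(BJ)/def2-SVP in the gas phase has come to 9.4 kcal/mol above the minimum at the reactant end of the path; H9-N5 measures 2.08 Å (bond order 0.04), H9-C9 measures 1.10 Å (0.91), C7-S3 measures 1.92 Å (0.85).

Where does the transition state lie? The transition state lies at 61% of the stretch of the path in which the bonds change. On the place of that saddle, the blind forecast that the transition state would be central holds: early or late is judged here by the bond orders: on average the three forming and breaking bonds have come 46% of their way at the transition state (early under 40%, late over 60%), which makes it central; the place on the way, in per cent of the stretch, is a second measure.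

How high is the top of the climb? The calculation gives a 34.4 kcal/mol barrier at ωB97M-V/def2-TZVP//B3LYP-D3(BJ)/def2-SVP in the gas phase, in electronic energy, above the minimum at the reactant end of the path. The path's own profile has a 22.9 kcal/mol barrier at B3LYP-D3(BJ)/def2-SVP in the gas phase, in electronic energy, above the minimum at the reactant end of the path. The blind forecast of 29.0 kcal/mol for the barrier in electronic energy above the minimum at the reactant end of the path at B3LYP-D3(BJ)/def2-SVP in the gas phase came out 6.1 kcal/mol too high.

Do the two bonds at H9 change together or one after the other? Along the path H9-C9 and H9-N5 change together. For the breaking bonds, C7-S3 is half changed at 59% of the stretch of the path in which the bonds change, and H9-C9 is half changed at 63% of that stretch. As for the sequence, the blind forecast that C7-S3 would change before H9-C9 along the path stays open: the calculation does not settle it. The forecast that the path would run in one stage holds: the path runs in one stage.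

Past the saddle, for the same atoms, once 75% of the stretch of the path in which the bonds change lies behind, the electronic energy at B3LYP-D3(BJ)/def2-SVP in the gas phase has come to 10.9 kcal/mol above the minimum at the reactant end of the path; H9-N5 measures 1.05 Å (bond order 0.77), H9-C9 measures 1.75 Å (0.12), C7-S3 measures 2.53 Å (0.16).

Even so, the point at 75% of that stretch is not the path's end: its energy stands 19.0 kcal/mol above the minimum at the product end of the path. The step as a whole has a -8.1 kcal/mol reaction energy at B3LYP-D3(BJ)/def2-SVP in the gas phase, in electronic energy, between the minima at the two ends of the path.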